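`C[c:4]1[n:8][n:1][n:7](C2CCCC2)[n:3]1`

A methyl group sits on C4 and a cyclopentyl group on N7 in the reaction as drawn, `C[c:4]1[n:8][n:1][n:7](C2CCCC2)[n:3]1>>C[C:4]#[N+:3][N-:7]C1CCCC1.[N:8]#[N:1]`. These are the two substituents of the reactant, `C[c:4]1[n:8][n:1][n:7](C2CCCC2)[n:3]1`: N1, N3 and N8 carry none.

As drawn, from left to right, this step is a loss of dinitrogen from a 2,5-disubstituted tetrazole to a nitrile imine.

What does the ring of the reactant look like? It holds five atoms, one carbon and four nitrogens. Going round from the carbon, the atoms run C4, N8, N1, N7, N3, and N3 is bonded back to C4. The methyl carbon on C4 bears three hydrogens. The cyclopentyl group is joined to N7 through a ring carbon that bears one hydrogen.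

What stands next to the two substituted atoms? In the ring, C4 has N8 and N3 as its neighbours, and N7 has N1 and N3. N3 is therefore the one ring atom bonded to both substituted atoms, while N8 and N1 are bonded to each other and each to one substituted atom.

Which bonds break? Two do: C4-N8 breaks and N7-N1 breaks. Each has one end on a substituted atom and the other on a nitrogen that bears no group. No bond forms between atoms that were apart in the reactant. The loss of these two links opens the ring and divides the molecule into two products.

What does each product hold? N8 and N1 leave as `N#N`, drawn with a triple bond between them and with no group on either atom. Everything else stays in `C[C:4]#[N+:3][N-:7]C1CCCC1`, an open chain that runs from the methyl group through C4, N3 and N7 to the cyclopentyl group. N3 stays bonded to both C4 and N7. The methyl group remains on C4, and the cyclopentyl group remains on N7.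

How are the bonds of that chain drawn? C4-N3 is a ring bond in the reactant and a triple bond in the product, and N1-N8 is drawn the same way across the reaction. N3 carries a formal positive charge in the chain, and N7 carries a formal negative charge.

Energies are electronic, at B3LYP-D3(BJ)/def2-SVP in the gas phase, counted from the minimum at the reactant end of the path; how far a bond has come means the share made of its change in Wiberg bond order between the path's two ends. 44.4 kcal/mol up to the saddle point, +24.5 kcal/mol from end to end of the path. The saddle point has C4-N8 at 1.82 Å (bond order 0.52) and N7-N1 at 2.15 Å (bond order 0.35). There the two breaking bonds have come 68% of their way on the mean; in its class, 74 steps computed alike, the median is 68% and eight of ten lie between 67% and 71%: this step lies at that median. Of these steps the half with a reaction energy of +20.4 kcal/mol or under has its saddle points at a median of 68%, the other half at 69%: in this class the two halves do not part clearly; this step is of the more uphill half. Beside two other classes computed alike, from the most downhill on, each with its median reaction energy and the median of how far the bonds have come at its saddle points: 1,461 steps of the kind a 1,3-dipolar cycloaddition of a nitrile oxide to an alkene: -34.6 kcal/mol, 26%; 165 steps of the kind a hetero-Diels-Alder reaction of a heterodiene with an alkene: -29.0 kcal/mol, 35%; this step's own class, 74 steps: +20.4 kcal/mol, 68%. At the more reliable ωB97M-V/def2-TZVP the median reaction energy for the 1,3-dipolar cycloaddition of a nitrile oxide to an alkene would be about -45 kcal/mol in place of -34.6 kcal/mol.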